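In `[CH2:1]=[CH:6][CH2:8][B:2]1OCCO1` the boron atom B2 belongs to a five-membered ring, where it is bonded to two ring oxygen atoms, and its third bond goes to the allyl group through the methylene carbon C8. C8 is joined to C6, and C6 carries the double bond to the terminal methylene carbon C1. The partner `C[CH:4]=[O:5]` is an aldehyde whose carbonyl carbon C4 bears a methyl group and a hydrogen atom beside the carbonyl oxygen O5. The labelled equation is `C1CO[B:2]([CH2:8][CH:6]=[CH2:1])O1.C[CH:4]=[O:5]>>C[C@H:4]([CH2:1][CH:6]=[CH2:8])[O:5][B:2]1OCCO1`. As drawn, C1-C4 forms, B2-O5 forms and C8-B2 breaks. C6-C8 rises to a double bond, while C1-C6 drops to a single bond and O5-C4 drops to a single bond. The reacting atoms B2, O5, C4, C1, C6 and C8 make up a ring of six atoms at the transition state, in the chair shape.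

From the structures alone, the forecaster reasoned that all these changes would pass through a single transition state, so that the path would run in one stage. The forecaster thought that the two ring oxygen atoms partly satisfy boron, so that the aldehyde would be bound weakly in the starting complex and the barrier would have to pay for tightening that contact. It reasoned that the bonds made should outweigh the bonds given up, so that the step should be strongly downhill and the transition state should be early. The forecaster argued that the contact between oxygen and boron would set in before any carbon-carbon bonding, so that B2-O5 should change before C1-C4. With a small aldehyde and a methyl group thought to cost little, a moderate barrier was expected.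

Two conventions are needed for the walk along the path. For the energies, barriers are counted from the complex of the two partners; unless something else is named they are given in electronic energy, in the gas phase, at B3LYP-D3(BJ)/def2-SVP. For the bonds, the bond orders are of Wiberg's kind, in the IAO basis.

The place to look on the reactant side is the contact between the carbonyl oxygen and boron, next to the distance between the two carbon atoms: at 25% of the stretch of the path in which the bonds change the electronic energy at B3LYP-D3(BJ)/def2-SVP in the gas phase is 7.8 kcal/mol above the complex of the two partners, with C1-C4 at 2.76 Å (bond order 0.07), B2-O5 at 1.81 Å (0.41), C8-B2 at 1.62 Å (0.87). What to watch next is the same set of three bonds at the top of the profile. There, at 51% of that stretch the energy is 10.2 kcal/mol, with C1-C4 at 2.29 Å (bond order 0.29), B2-O5 at 1.56 Å (0.68), C8-B2 at 1.71 Å (0.70). The top of the profile corresponds to a barrier of 10.2 kcal/mol in electronic energy above the complex of the two partners at B3LYP-D3(BJ)/def2-SVP in the gas phase. A single-point energy on the same geometries yields a barrier of 13.5 kcal/mol in electronic energy above the complex of the two partners at ωB97M-V/def2-TZVP//B3LYP-D3(BJ)/def2-SVP in the gas phase.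

Concerning the height, the blind forecast of 13.0 kcal/mol for the barrier in electronic energy above the complex of the two partners at B3LYP-D3(BJ)/def2-SVP in the gas phase was 2.8 kcal/mol too high. The blind forecast that the transition state would be early holds: judged by how far the bond changes have come, the transition state is early. On the profile as a whole, the forecast that the path would run in one stage holds: the path runs in one stage.

There remains the question of sequence among the bonds at boron. The calculation finds that along the path C8-B2 lags behind B2-O5. For the two forming bonds, the blind forecast that B2-O5 would change before C1-C4 along the path has the numbers leaning in its favour: they put B2-O5 ahead, though not by enough on every measure for a firm call.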